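What happens, bond by bond, in the step `CS(=O)(=O)[N:8]=[N+:5]=[N-:1].COC[C:3]#[C:6]C>>COC[c:3]1[n:8](S(C)(=O)=O)[n:5][n:1][c:6]1C`, and how high is its barrier?

N8-C3 and N1-C6 have to form, and no bond has to break. As drawn, from left to right, this step is a 1,3-dipolar cycloaddition of an azide to an alkyne. Partner A is `CS(=O)(=O)[N:8]=[N+:5]=[N-:1]`, which bears N1, N5 and N8, and partner B is `C[C:6]#[C:3]COC`, which bears C3 and C6. N8 is the azide nitrogen that carries the methanesulfonyl group, N1 is the terminal nitrogen at the other end of the chain, and N5 stands between them. C3 carries the methoxymethyl group and C6 carries a methyl group, so the alkyne has a different substituent at each end. The new bonds link N8 to C3 and N1 to C6. The product is a five-membered ring of three nitrogen atoms and two carbon atoms, with the sulfonyl group on a ring nitrogen.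

Two questions are open at this point: how far have the new bonds come at the transition state, and does one of them stand further along than the other? The saddle point has N8-C3 at 2.21 Å and N1-C6 at 2.14 Å at the transition state, with a single imaginary frequency of 395i cm-1. The finished ring has an N8-C3 distance of 1.38 Å at the product end of the path and an N1-C6 distance of 1.37 Å.

The charges are IAO charges and the bond orders are of Wiberg's kind, in the IAO basis, at B3LYP-D3(BJ)/def2-SVP. How far has each bond travelled in bond order? The transition state has an N8-C3 bond order of 0.25 at the transition state and an N1-C6 bond order of 0.31. The multiple bonds in the two partners show an N5-N1 bond order of 2.14 and a C3-C6 bond order of 2.45. N8-C3 has covered 21% of the way to its product bond order, and N1-C6 has covered 24% of the way to its product bond order. N1-C6 and N8-C3 are about equally far along at the transition state. The two forming bonds have made 23% of their change in bond order on average at the transition state, and the saddle point is early.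

Which partner gives electrons to the other? Partner B has given up 0.09 e of charge at the transition state, and partner A has taken up 0.09 e of charge at the transition state. Among the frontier orbitals, the gap from the HOMO of partner A to the LUMO of partner B at B3LYP-D3(BJ)/def2-SVP, 9.1 eV, is larger than the gap from the HOMO of partner B to the LUMO of partner A at B3LYP-D3(BJ)/def2-SVP, 4.9 eV.

How high is the climb to this saddle point? What follows is free energy (harmonic, 1 atm) at ωB97M-V/def2-TZVP on geometries from B3LYP-D3(BJ)/def2-SVP in the gas phase, with each barrier counted from the separated molecules, wherever nothing else is named. The calculation finds a barrier that comes to 34.1 kcal/mol in free energy (harmonic, 1 atm) above the separated molecules at ωB97M-V/def2-TZVP//B3LYP-D3(BJ)/def2-SVP in the gas phase. What does it cost to bend each partner into its transition-state shape? The electronic distortion energy of partner A at B3LYP-D3(BJ)/def2-SVP in the gas phase, 23.0 kcal/mol, is larger than that of partner B, 9.5 kcal/mol. The 23.0 kcal/mol of electronic energy to distort partner A, the 9.5 kcal/mol of electronic energy to distort partner B and the electronic interaction energy of -23.0 kcal/mol between them add up to the barrier of 9.5 kcal/mol in electronic energy above the separated molecules at B3LYP-D3(BJ)/def2-SVP in the gas phase. Along the path, the path runs in one stage. Where does the step end? It ends with a -46.9 kcal/mol reaction energy in free energy (harmonic, 1 atm) between the separate, relaxed molecules of the two sides at ωB97M-V/def2-TZVP//B3LYP-D3(BJ)/def2-SVP in the gas phase.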